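Let us put the step on the board: `[O:8]([CH2:9][CH:10]=[CH2:3])[c:2]1c2c([cH:4][c:7]([cH:1]1)C)c(-c1ccc(cc1)O)c(O)c(o2)=O>>Oc1c(oc2c(c1-c1ccc(cc1)O)[CH:4]=[C:7]([C@@H:1]([C:2]2=[O:8])[CH2:3][CH:10]=[CH2:9])C)=O`. In kind, the step is the Claisen rearrangement of an allyl aryl ether.

The forecaster thought at once of the benzo ring, which would give up its benzene character in the product. It reasoned that this loss would be the main reason for the height of the barrier.

Let us read the drawing with that in mind. In the reactant, O8 joins the ring carbon C2 to the allyl chain C9, C10, C3, and C1, next to C2, carries a hydrogen. In the product C3-C1 forms and C9-O8 breaks. O8-C2 turns into a double bond, C10-C9 turns into a double bond and C3-C10 falls to a single bond. In the ring, C2-C1 and C1-C7 drop to single bonds, and C7-C4 turns into a double bond.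

The forecaster expected the substituents to change little. It thought the methyl group on C7 would add only a small effect. It judged that the fused lactone ring would leave the cost of the ring's loss about the same as in a plain aryl ether, or slightly under it. The hydroxyl and hydroxyphenyl groups should be too remote to count. The forecaster reasoned that a polar transition state would find no stabilisation in the gas phase. The forecaster concluded with one figure for the barrier.

For the transition state, the forecaster pictured a dissociative structure, with cleavage of C9-O8 running in front of formation of C3-C1. It expected a stretched C9-O8. It reasoned that C1 would be a reluctant nucleophile, and that this would hold C3 at a long distance from C1.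

Now to the energy. Values are gas-phase electronic energy, counted from the starting minimum. Structures and energies are those of OrbMol v2, which is a neural network potential.

How high is the climb for this step? The calculation arrives at a 35.5 kcal/mol barrier. The blind guess of 36.0 kcal/mol for the barrier proved 0.5 kcal/mol too high. The energy balance of the step comes out as a 6.0 kcal/mol reaction energy between the minima at either end. The barrier belongs to one starting conformer.

We turn to the saddle point itself, and to how far each bond has changed. GFN2-xTB gave the bond orders, of Wiberg's kind. Around the ring, the saddle point shows a C2-C1 bond order of 1.21 at the transition state and a C1-C7 bond order of 1.20, beside a C7-C4 bond order of 1.60. Around O8 we read an O8-C2 bond order of 1.42. The allyl chain carries a C10-C9 bond order of 1.46 and a C3-C10 bond order of 1.46. For the bond that breaks and the bond that forms, the saddle point has a C9-O8 bond order of 0.36 and a C3-C1 bond order of 0.38.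

Now the distances. The reactant has C9-O8 measuring 1.44 Å at the reactant end, and the optimised saddle point shows a C9-O8 distance of 2.01 Å in the transition state. The forecast of 2.20 Å for C9-O8 proved 0.19 Å too long. On the carbon-carbon side, the product has C3-C1 measuring 1.56 Å at the product end of the path, and the saddle point has a C3-C1 distance of 2.12 Å at the saddle point. The guess of 2.30 Å for C3-C1 lay 0.18 Å too long. The potential imitates ωB97M-V in def2-TZVPD. The energy of the saddle point was lowered by three tenths of a kcal/mol, a correction fitted to DFT on related steps.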